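The forecaster thought at once of the three nitrogens in a row and of how unlike their two ends looked. The step as drawn is `CC[N-:9]/[N+:8](C)=[N:1]/C.C1[CH:2]=[CH:3]1>>CC[N:9]1[N:8](C)[N:1](C)[C@@H:2]2C[C@H:3]12`.

As drawn, from left to right, this step is a 1,3-dipolar cycloaddition of an azimine to an alkene.

Partner A is `CC[N-:9]/[N+:8](C)=[N:1]/C`, which bears N1, N8 and N9, and partner B is `[CH:3]1=[CH:2]C1`, which bears C2 and C3. N9 carries the ethyl group and the formal negative charge. N8 carries a methyl group and the formal positive charge, and N1 carries a methyl group. C2 and C3 are the two doubly bonded carbons of a three-membered ring, and both are joined to its methylene carbon. Two bonds form, N1-C2 and N9-C3, and the product is a five-membered ring of three nitrogens and two carbons, fused to the three-membered ring. N1-N8 drops to a single bond, and C2-C3 drops to a single bond. The product keeps neither formal charge.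

The forecaster reasoned that the ethyl and methyl groups would do little to tell the two ends of the chain apart. It reasoned that the formal negative charge would make N9 the more nucleophilic end, while N1 would be the less electron-rich imine nitrogen, but this is probably mistaken, as resonance shares that charge between N9 and N1. The forecaster expected N9-C3 to be more advanced at the transition state than N1-C2, and it pictured a shorter N9-C3 distance and a longer N1-C2 distance as the result. The forecaster reasoned that a small ring and a strongly exothermic step should bring the transition state early, with long forming bonds. The forecaster judged that a high-energy double bond and an electron-rich dipole should keep the barrier down.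

What does the calculation make of the saddle point? The reacting atoms form a ring of five atoms there, and the arrangement is exo. The optimised structure has a single imaginary frequency of 363i cm-1. The path has a single stage.

How far apart are the reacting atoms at that point? Start with the imine end of the chain, where the structure has an N1-C2 distance of 2.18 Å at the transition state, and the path goes on to an N1-C2 distance of 1.45 Å at the product end of the path.

The blind forecast of 2.30 Å for N1-C2 at the transition state was 0.12 Å too long, which counts as a hit.

At the ethyl-bearing end of the chain the calculation has an N9-C3 distance of 2.33 Å, and the path goes on to an N9-C3 distance of 1.46 Å at the product end of the path.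

The blind forecast of 2.15 Å for N9-C3 at the transition state was 0.18 Å too short.

Side by side, N9-C3 at the transition state, 2.33 Å, is longer than N1-C2, 2.18 Å. The forecaster's guess that N9-C3 would be the shorter distance does not hold. In the motion across the saddle point, of the stretching of the two forming bonds in the imaginary mode, N1-C2 makes up 53%.

Distances are one way to judge the new bonds, and electron counts are another. Here by bond order is meant the Wiberg bond order in the IAO basis, by charge the IAO charge, at B3LYP-D3(BJ)/def2-SVP. The saddle point has a bond order of 0.32 for N1-C2 at the transition state and a bond order of 0.28 for N9-C3. How far have the new bonds come? N1-C2 has covered 32% of the way to its product bond order, and N9-C3 has covered 28% of the way to its product bond order. The two forming bonds have made 30% of their change in bond order on average. The structure has a synchronicity of 0.93 at the transition state, and N1-C2 and N9-C3 are about equally far along at the transition state.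

The blind forecast that the transition state would be early holds: the transition state is early.

What of the bonds inside the two partners at this point? The calculation has a bond order of 1.30 for N1-N8 at the transition state, a bond order of 1.34 for N9-N8 and a bond order of 1.58 for C2-C3.

Now the electrons passing between the molecules. Partner A has given up 0.08 e of charge at the transition state, and partner B has taken up 0.08 e of charge at the transition state. What about the frontier orbitals of the two partners? Partner A has the HOMO of partner A at -5.6 eV at B3LYP-D3(BJ)/def2-SVP and the LUMO of partner A at -0.6 eV at B3LYP-D3(BJ)/def2-SVP. Partner B has the HOMO of partner B at -6.9 eV at B3LYP-D3(BJ)/def2-SVP and the LUMO of partner B at 0.1 eV at B3LYP-D3(BJ)/def2-SVP. On these orbitals, the gap from the HOMO of partner B to the LUMO of partner A at B3LYP-D3(BJ)/def2-SVP, 6.3 eV, is larger than the gap from the HOMO of partner A to the LUMO of partner B at B3LYP-D3(BJ)/def2-SVP, 5.7 eV.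

That leaves the energy. Energies are given in electronic energy at ωB97M-V/def2-TZVP//B3LYP-D3(BJ)/def2-SVP in the gas phase, unless something else is named, and a barrier is counted from the separated molecules. The whole step comes with a reaction energy in electronic energy between the separate, relaxed molecules of the two sides at ωB97M-V/def2-TZVP//B3LYP-D3(BJ)/def2-SVP in the gas phase that comes to -58.3 kcal/mol.

What does it cost to bring the two partners into the shape of the saddle point? The electronic distortion energy of partner A at B3LYP-D3(BJ)/def2-SVP in the gas phase, 13.7 kcal/mol, is larger than that of partner B, 7.4 kcal/mol. The 13.7 kcal/mol of electronic energy to distort partner A, the 7.4 kcal/mol of electronic energy to distort partner B and the electronic interaction energy of -13.4 kcal/mol between them add up to the barrier of 7.7 kcal/mol in electronic energy above the separated molecules at B3LYP-D3(BJ)/def2-SVP in the gas phase.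

As for a solvent around the molecules, going from the gas phase to the SMD (solvation model based on density) continuum model of toluene at B3LYP-D3(BJ)/def2-SVP, in electronic energy, raises the barrier, counted from the separated molecules, by 1.1 kcal/mol. With the other solvent, going from the gas phase to the SMD (solvation model based on density) continuum model of acetonitrile at B3LYP-D3(BJ)/def2-SVP, in electronic energy, raises the barrier, counted from the separated molecules, by 1.8 kcal/mol.

How high is the climb itself? On the geometries optimised at B3LYP-D3(BJ)/def2-SVP, the saddle point's and those of the minima on both sides, the barrier in electronic energy above the separated molecules in the gas phase comes to 7.7 kcal/mol at B3LYP-D3(BJ)/def2-SVP, 16.0 kcal/mol at B3LYP/6-31G(d), 10.9 kcal/mol at M06-2X/6-311+G(d,p), 9.1 kcal/mol at M06-2X/6-31G(d) and 12.6 kcal/mol at ωB97M-V/def2-TZVP.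

The blind forecast of 9.0 kcal/mol for the barrier in electronic energy above the separated molecules at ωB97M-V/def2-TZVP//B3LYP-D3(BJ)/def2-SVP in the gas phase was 3.6 kcal/mol too low.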